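The question: for the step `CO[C:6](=[O:5])[CH-:2][N+:8]#[C:4]c1ccc(C)cc1>>CO[c:6]1[o:5][c:4](-c2ccc(C)cc2)[n:8][cH:2]1`, how high is the barrier at each of three levels of theory, and how far does the number differ from level to level?

C4-O5 is the one bond that has to be made, and as drawn no bond breaks outright. Around it the drawing rearranges: C6-O5 drops to a single bond, C2-C6 rises to a double bond, and C4-N8 goes from a triple to a double bond. In the reactant, C2 carries the formal minus charge and the ester group, N8 carries the formal plus charge, and C4 carries the tolyl ring. In the product, the five atoms O5, C4, N8, C2 and C6 make up a neutral ring, with the methoxy group on C6 and the tolyl ring on C4. The step drawn here, read from left to right, is a ring closure of a C-acyl nitrile ylide to an oxazole.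

The saddle point and the minima on both sides were optimised at B3LYP-D3(BJ)/def2-SVP. The levels M06-2X/6-311+G(d,p) and ωB97M-V/def2-TZVP are single points on those geometries. What barrier does each level give, and how far does each single point stand from the geometry's own level?

Unless the sentence names something else, read every energy as electronic energy at B3LYP-D3(BJ)/def2-SVP in the gas phase and every barrier as measured from the minimum at the reactant end of the path. The geometry's own level gives the step a barrier that comes to 6.9 kcal/mol above the minimum at the reactant end of the path, in electronic energy at B3LYP-D3(BJ)/def2-SVP in the gas phase. The first single point brings a barrier that comes to 8.3 kcal/mol above the minimum at the reactant end of the path, in electronic energy at M06-2X/6-311+G(d,p)//B3LYP-D3(BJ)/def2-SVP in the gas phase. The second single point brings a barrier that comes to 6.6 kcal/mol above the minimum at the reactant end of the path, in electronic energy at ωB97M-V/def2-TZVP//B3LYP-D3(BJ)/def2-SVP in the gas phase.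

Now the two ends of the path, in the same order of levels. The geometry's own level assigns the step a reaction energy that comes to -22.5 kcal/mol between the minima at the two ends of the path, in electronic energy at B3LYP-D3(BJ)/def2-SVP in the gas phase. Next comes a reaction energy that comes to -27.3 kcal/mol between the minima at the two ends of the path, in electronic energy at M06-2X/6-311+G(d,p)//B3LYP-D3(BJ)/def2-SVP in the gas phase. The remaining level yields a reaction energy that comes to -28.8 kcal/mol between the minima at the two ends of the path, in electronic energy at ωB97M-V/def2-TZVP//B3LYP-D3(BJ)/def2-SVP in the gas phase.

What remains is the shift of each barrier, taken one level at a time. With B3LYP-D3(BJ)/def2-SVP as the reference, M06-2X/6-311+G(d,p)//B3LYP-D3(BJ)/def2-SVP gives a barrier, counted from the minimum at the reactant end of the path, that is 1.4 kcal/mol higher, in electronic energy in the gas phase. The second single point is the one still open. With B3LYP-D3(BJ)/def2-SVP as the reference, ωB97M-V/def2-TZVP//B3LYP-D3(BJ)/def2-SVP moves the barrier, counted from the minimum at the reactant end of the path, by no more than 0.3 kcal/mol, in electronic energy in the gas phase: the two values count as about the same.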